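Let us begin with what the two paths share: the same starting molecules, the same new bonds and the same product. Here is the reaction as drawn: `[CH2:5]=[CH:4][CH:2]=[CH2:3].CN(C)C(=O)C[CH:7]=[O:8]>>CN(C)C(=O)C[C@@H:7]1[CH2:5][CH:4]=[CH:2][CH2:3][O:8]1`. What do you have in front of you? One partner is the diene `[CH2:5]=[CH:4][CH:2]=[CH2:3]`, a chain of four carbons running C5, C4, C2, C3, with a double bond at each end. The other partner is `CN(C)C(=O)C[CH:7]=[O:8]`, where C7 carries a double bond to O8 and a methylene links C7 to the dimethylamide group.

Now read off what has to change. Two bonds form: C5-C7 and C3-O8. C7-O8 drops to a single bond. C5-C4 and C2-C3 drop to single bonds as well, and C4-C2 rises to a double bond. Look at the product, `CN(C)C(=O)C[C@@H:7]1[CH2:5][CH:4]=[CH:2][CH2:3][O:8]1`. You find a ring of six members, C7, C5, C4, C2, C3 and O8, with the side chain still on C7.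

Does either path make a bond that the other does not? No. Both make the same two bonds, and at each transition state the reacting atoms form a ring of six atoms. The fork lies in the name: one path is endo, the other exo. That leaves you with open questions. How high is each barrier? Where on the path does each transition state sit? How far have the two new bonds come in each?

From here on we need energies, and one convention covers them: unless the sentence names something else, read every energy as electronic energy at ωB97M-V/def2-TZVP on geometries from B3LYP-D3(BJ)/def2-SVP in the gas phase and every barrier as measured from the separated molecules. Take the two ends of the reaction. In the calculation, the reaction energy in electronic energy between the separate, relaxed molecules of the two sides at ωB97M-V/def2-TZVP//B3LYP-D3(BJ)/def2-SVP in the gas phase on the endo path, -28.2 kcal/mol, and that on the exo path, -28.3 kcal/mol, are about the same.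

Next come the transition states. How high is each one? From the endo path to the exo path the barrier in electronic energy above the separated molecules at ωB97M-V/def2-TZVP//B3LYP-D3(BJ)/def2-SVP in the gas phase goes down by 1.3 kcal/mol, from 25.0 kcal/mol to 23.7 kcal/mol. What verdict do these two barriers give you? The exo path is favoured over the endo path, of the paths computed.

Now look inside the two structures, and first fix what a bond order means for us: bond orders are Wiberg bond orders in the IAO basis, at B3LYP-D3(BJ)/def2-SVP. Where does each transition state stand between the two ends of its path? The transition state is central in both paths. And what about the two new bonds, C5-C7 and C3-O8, when you set the endo and exo structures side by side? The two paths are about the same in the C5-C7 distance, the C3-O8 distance, the share of its change in bond order that C5-C7 has made and the share of its change in bond order that C3-O8 has made, all at the transition state.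

Set the gap you have just seen beside one last comparison of the two paths: the barrier in electronic energy above the separated molecules at B3LYP-D3(BJ)/def2-SVP in the gas phase on the endo path, 19.7 kcal/mol, is higher than that on the exo path, 17.2 kcal/mol.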